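`COC[C@@]1(C(=O)OC)C[C@H:1]2[C:7](=O)[O:2][C@@H:9]1[CH:5]=[CH:3]2>>O=[C:7]=[O:2].COC[C@@]1(C(=O)OC)C[CH:1]=[CH:3][CH:5]=[CH:9]1`

`COC(=O)[C@]1(NC(C)=O)C[C@H:1]2[C:7](=O)[O:2][C@@H:9]1[CH:5]=[CH:3]2>>O=[C:7]=[O:2].COC(=O)[C@]1(NC(C)=O)C[CH:1]=[CH:3][CH:5]=[CH:9]1`

The two reactions drawn here belong to one class: read from left to right, each is a retro-Diels-Alder loss of carbon dioxide from the bicyclic adduct of a 2-pyrone and an alkene.

One change between the two structures: the methoxymethyl member has a methoxymethyl group on the quaternary ring carbon, and the acetamido member has an acetamido group there, attached through its nitrogen. The rest of the two drawings is identical. In both members that quaternary carbon also carries a methyl ester, and it has no label.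

Each reactant is a bridged bicyclic lactone with bridgeheads C1 and C9. Three bridges of two atoms each connect them. One is the lactone unit, with C7 bonded to C1 and O2 bonded to C9. One is C3 and C5, joined by the ring double bond, with C3 on C1 and C5 on C9. The third is a methylene group on C1 and the quaternary carbon on C9.

Now the bond changes, the same in both reactions. C1-C7 breaks and C9-O2 breaks. No bond forms between separate atoms. O2-C7 rises to a double bond, and C7 departs with its two oxygens as carbon dioxide. C1-C3 rises to a double bond, C5-C9 rises to a double bond, and C3-C5 drops to a single bond.

Where the changed group stands: on the ring carbon next to C9, an atom whose bond to O2 breaks. No bond at that carbon or inside the group changes.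

The products are carbon dioxide and a cyclohexadiene. This ring has six atoms and two double bonds, and its other two positions are the methylene and the quaternary carbon, which keeps the ester and the varied group.

The energies at both levels rest on the geometries optimised at B3LYP-D3(BJ)/def2-SVP; the numbers compared are electronic energies in the gas phase; the two barriers have the same kind of zero: the reactant at its lowest located minimum; which barrier is the lower is said only for gaps over 1.0 kcal/mol.

At B3LYP-D3(BJ)/def2-SVP one finds a barrier of 34.3 kcal/mol for the methoxymethyl member and of 29.9 kcal/mol for the acetamido member, a gap of 4.4 kcal/mol with the acetamido member as the lower.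

The barriers at ωB97M-V/def2-TZVP are 42.6 kcal/mol for the methoxymethyl member and 37.8 kcal/mol for the acetamido member, a gap of 4.8 kcal/mol with the acetamido member as the lower.

With the change of level the methoxymethyl member's barrier moves by +8.3 kcal/mol and the acetamido member's by +7.9 kcal/mol; the gap between the two, counted as the acetamido member's barrier less the methoxymethyl member's, changes from -4.4 kcal/mol to -4.8 kcal/mol, by 0.4 kcal/mol.

For the 115 pairs counted in this class, which 117 reactions make up, a gap moves by 0.2 kcal/mol in the median where a barrier moves by 7.0 kcal/mol (sizes alone), and by 0.4 kcal/mol or less in eight pairs of ten; taken over the 26 pairs whose gap is called at B3LYP-D3(BJ)/def2-SVP: the same order at ωB97M-V/def2-TZVP in 19, the other order in none, too close to call in 7; this pair is one of those counted.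

Where a further pair of the class comes in, take the gap at B3LYP-D3(BJ)/def2-SVP as the estimate of the gap at ωB97M-V/def2-TZVP, usually to within 0.4 kcal/mol; the barriers themselves move at least twice as far: 7.0 kcal/mol in the median against 0.2 kcal/mol; how true either level is lies outside these numbers.

Here the gap moves by 0.4 kcal/mol, which is within the allowance of 0.4 kcal/mol; the pair's order holds: the acetamido member has the lower barrier at B3LYP-D3(BJ)/def2-SVP and at ωB97M-V/def2-TZVP.

How often such an estimate holds was counted on some computed cases of the class; for further cases it may hold less often.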